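`C/[N+:7]([CH2-:6])=[CH:2]\[C:9](C)=O.C/[CH:1]=[CH:8]\CC#N`

Two bonds have to form, C2-C8 and C6-C1, in `C/[N+:7]([CH2-:6])=[CH:2]\[C:9](C)=O.C/[CH:1]=[CH:8]\CC#N>>C[N:7]1[CH2:6][C@H:1](C)[C@H:8](CC#N)[C@@H:2]1[C:9](C)=O`. Nothing drawn has to break outright, and C8-C1 drops to a single bond. Reading the left side: N7 carries a methyl group and a formal positive charge, C6 is the methylene end with the formal negative charge, and C2 is double-bonded to N7 and carries the acetyl group built on C9. In the alkene, C1 carries a methyl group and C8 a methylene that bears the cyano group. The product is a saturated five-membered ring containing one nitrogen. Going around it: N7, C6, C1, C8, C2, and back to N7. Each substituent stays on its original atom, and C1, C8 and C2 are stereocentres as drawn.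

The step drawn here, read from left to right, is a 1,3-dipolar cycloaddition of an azomethine ylide to an alkene.

The saddle point for these notes is endo and s-cis. Open questions: how high does it stand above the two separated molecules? What happens to that number when I quote a different kind of energy? And where does the step land once the ring is closed?

One saddle point can carry several barriers, each of them correct, so the labels stay attached to every number. Here the level is ωB97M-V/def2-TZVP//B3LYP-D3(BJ)/def2-SVP in the gas phase, energies are told in electronic energy and a barrier is measured from the separated molecules, save where something else is named. The starting value for the bare saddle point is a barrier of 4.0 kcal/mol above the separated molecules, in electronic energy at ωB97M-V/def2-TZVP//B3LYP-D3(BJ)/def2-SVP in the gas phase.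

Now up through the kinds of energy, one term at a time. Next on the ladder comes a barrier of 5.7 kcal/mol above the separated molecules, in electronic energy with zero-point energy at ωB97M-V/def2-TZVP//B3LYP-D3(BJ)/def2-SVP in the gas phase. The rung above that has a barrier of 5.0 kcal/mol above the separated molecules, in enthalpy at ωB97M-V/def2-TZVP//B3LYP-D3(BJ)/def2-SVP in the gas phase. Then the ladder reaches a barrier of 19.5 kcal/mol above the separated molecules, in free energy (harmonic, 1 atm) at ωB97M-V/def2-TZVP//B3LYP-D3(BJ)/def2-SVP in the gas phase.

The soft vibrations get their own treatment. Low modes after Grimme means that each vibration's entropy lies between that of a harmonic oscillator and that of a free rotor, the softer the vibration the closer to the rotor, while zero-point energy and enthalpy stay harmonic. This treatment gives a barrier of 19.7 kcal/mol above the separated molecules, in free energy (low modes after Grimme, 1 atm) at ωB97M-V/def2-TZVP//B3LYP-D3(BJ)/def2-SVP in the gas phase.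

The standard state is the last thing on my list, and two barriers belong to the other choice. One is a barrier of 17.6 kcal/mol above the separated molecules, in free energy (harmonic, 1 M) at ωB97M-V/def2-TZVP//B3LYP-D3(BJ)/def2-SVP in the gas phase. Its partner is a barrier of 17.8 kcal/mol above the separated molecules, in free energy (low modes after Grimme, 1 M) at ωB97M-V/def2-TZVP//B3LYP-D3(BJ)/def2-SVP in the gas phase.

That leaves the far end of the path. The step ends with a reaction energy of -44.0 kcal/mol between the minima at the two ends of the path, in electronic energy at ωB97M-V/def2-TZVP//B3LYP-D3(BJ)/def2-SVP in the gas phase. The same two minima show a reaction energy of -34.1 kcal/mol between the minima at the two ends of the path, in electronic energy at B3LYP-D3(BJ)/def2-SVP in the gas phase.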